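What sits on the reacting atoms as drawn? The step is `CCC[NH+:4](CCC)[BH3-:5].[CH2:3]=[O:1]>>CCC[N:4](CCC)[BH2:5].[CH3:3][OH:1]`.

As drawn, from left to right, this step is a transfer of two hydrogens from an amine borane to a carbonyl group.

What does the amine borane carry? N4 bears two propyl groups, each joined through its methylene end, and also H4 and B5, four substituents in all, and it is drawn with a positive formal charge. B5 bears N4 and three hydrogens, H5 among them, and it is drawn with a negative formal charge. The propyl groups stand outside the list of bonds that change.

What does the other partner carry? It is formaldehyde. C3 bears two hydrogens and a double bond to O1, and O1 bears nothing else. Hydrogen is the one substituent on C3.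

Which bonds break? There are two, H4-N4 and B5-H5. N4 loses H4, and B5 loses H5. The link between B5 and N4 stays in place, drawn as a single bond on both sides.

Where do the two hydrogens go? H5 passes from boron to carbon, and H5-C3 forms. H4 passes from nitrogen to oxygen, and H4-O1 forms. C3-O1 drops to a single bond.

What is new in the products? One is methanol, `[CH3:3][OH:1]`, with a third hydrogen on C3 and a hydroxyl group at O1. The other is `[BH2:5][N:4](CCC)CCC`, where B5 bears two hydrogens and the formal charges on N4 and B5 are gone.

Both barriers are electronic energies in the gas phase, counted from the complex of the two partners, on geometries from B3LYP-D3(BJ)/def2-SVP. Counted from the separated molecules this step's barrier at B3LYP/def2-SVP is 0.5 kcal/mol: the two first bind to a complex 8.0 kcal/mol below them, and it is from that complex that the climb to the saddle point starts; so the barriers here count from it. Keep basis-set superposition in mind: with a double-zeta basis, partners that sit close use each other's basis functions, so the complex and the saddle point both come out a few kcal/mol too low relative to the separated molecules.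

This step's barrier is 8.5 kcal/mol at B3LYP/def2-SVP and 7.6 kcal/mol at B3LYP-D3(BJ)/def2-SVP: it moves by -0.9 kcal/mol. In its class, 155 steps computed alike, the same change comes to -1.3 kcal/mol in the median and to between -2.3 kcal/mol and -0.7 kcal/mol in eight of ten: this step lies inside that span. For a next step of this class computed alike: add the class's median to the barrier at B3LYP/def2-SVP and allow for 1.0 kcal/mol: in eight of ten or more of these steps the sum lay that near the barrier at B3LYP-D3(BJ)/def2-SVP. On this step itself 8.5 kcal/mol with the median added gives 7.2 kcal/mol, 0.4 kcal/mol from the 7.6 kcal/mol at B3LYP-D3(BJ)/def2-SVP: within that allowance; without the median added the miss is 0.9 kcal/mol; this step is one of the 155 steps counted.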